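The step as drawn is `C[C:9](=[O:7])[O:6][C@H:2]1[C@@H](CO)O[C@@H](c2cncc(C(N)=O)c2)[C@@H:3]1O>>C[C:9]([OH:7])=[O:6].NC(=O)c1cncc([C@@H]2O[C@H](CO)[CH:2]=[C:3]2O)c1`. The reactant is built on a five-membered ring with one oxygen in it, and that ring also carries a hydroxymethyl group and a pyridine ring with an amide on it. C2 bears the acetate through O6, and C9 is the carbonyl carbon of that acetate, with O7 as its double-bonded oxygen. Next door, C3 bears a hydroxyl group and H3.

As drawn, the step is a loss of acetic acid from an acetate.

To get from left to right, O7-H3 forms, and O6-C2 and C3-H3 break. C9-O7 becomes a single bond, C9-O6 becomes a double bond, and C2-C3 turns into a double bond.

From the structures the forecaster reasoned that the transition state would be polar, with partial positive charge on C2 and partial negative charge on the acetate. It expected the secondary centre C2 to favour ionisation modestly. The forecaster thought that the oxygen on C3 and the ring oxygen would withdraw electron density and disfavour that positive charge. The hydroxyl on C3 was thought to stabilise the developing double bond. The forecaster judged that these two effects should roughly cancel. It also thought the reactant might gain from a weak contact between the hydroxyl and the acetate, and it reasoned that this contact would be partly lost at the transition state. For H3 the forecaster reasoned that O7 would be strongly basic at the saddle point. It expected H3 to lie between C3 and O7, slightly nearer to O7.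

The optimised reactant has O6-C2 at 1.45 Å at the path's reactant end and C3-H3 at 1.09 Å at the reactant end of the path. The product acid carries O7-H3 of length 0.98 Å at the product end. The saddle point shows O7-H3 at 1.36 Å and O6-C2 at 2.09 Å and C3-H3 at 1.29 Å. H3 lies nearer to C3, so the guess that it would be slightly nearer to O7 did not hold. The forecast of 1.29 Å for O7-H3 is 0.07 Å shorter than the calculated value. On the carbon side of H3, the guess of 1.33 Å for C3-H3 is 0.04 Å longer than the calculated value.

GFN2-xTB provided the Wiberg bond orders. Around H3 the calculation yields an O7-H3 bond order of 0.33 at the saddle and a C3-H3 bond order of 0.47. The carbon-oxygen bond on the ring shows an O6-C2 bond order of 0.26. At the acetate carbon come a C9-O7 bond order of 1.41 and a C9-O6 bond order of 1.47. The two ring carbons show a C2-C3 bond order of 1.33.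

How high is the climb? OrbMol v2 (a neural network potential) supplied both energies and geometries. The potential aims to copy ωB97M-V with def2-TZVPD. A small network trained on similar steps at the potential's target DFT level corrected each electronic energy. The scale is gas-phase electronic energy, from the path's first minimum. The step needs a barrier of 48.4 kcal/mol. The blind guess of 46.0 kcal/mol for the barrier lies 2.4 kcal/mol under the calculated value. The step closes with a 1.5 kcal/mol reaction energy, between the two end minima, with the products together as one complex. The path was traced from a single initial conformer. Zero-point energy is left out of the electronic energies, and a hydrogen moves in this step. A hydrogen bond that is not drawn joins a hydroxyl hydrogen to O6 at the saddle and at the end.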